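Here is today's step: `[N-:3]=[N+:9]=[O:5].O=C1C=CC(=O)N1C[CH:6]=[CH2:1]>>O=C1C=CC(=O)N1C[C@@H:6]1[N:3]=[N:9][O:5][CH2:1]1`. The step drawn here, read from left to right, is a 1,3-dipolar cycloaddition of nitrous oxide to an alkene.

Which bonds do you have to make? O5-C1 and N3-C6: two new bonds, one at each end of a three-atom chain. Which do you have to break? None outright, as drawn, but O5-N9 drops to a single bond, and C1-C6 drops to a single bond.

Now the molecules. On the left you have nitrous oxide, `[N-:3]=[N+:9]=[O:5]`, with the chain N3, N9, O5, a formal negative charge on N3 and a formal positive charge on N9. Its partner is `[CH2:1]=[CH:6]CN1C(=O)C=CC1=O`, a maleimide ring with an allyl group on its nitrogen. What does that ring hold? A nitrogen, two carbonyl carbons and a carbon-carbon double bond. Where does the new chemistry happen? At the allyl double bond, between C1 and C6. C1 is a methylene end with two hydrogens; C6 carries one hydrogen and the methylene link to the imide nitrogen.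

On the right stands `O=C1C=CC(=O)N1C[C@H:6]1[CH2:1][O:5][N:9]=[N:3]1`. Its new five-membered ring runs C1, O5, N9, N3, C6, with a nitrogen-nitrogen double bond and no formal charges. C6 is now a stereocentre, bearing hydrogen, N3, C1 and the methylene link, and it is drawn as one configuration.

All energies are electronic energies in the gas phase; each reaction energy is taken between the separate, relaxed molecules of the two sides; one set of geometries, optimised at B3LYP-D3(BJ)/def2-SVP, serves both levels. From B3LYP-D3(BJ)/def2-SVP to ωB97M-V/def2-TZVP this step's reaction energy goes from -9.1 kcal/mol to -12.5 kcal/mol: a shift of -3.4 kcal/mol. For this class (152 counted steps), the shift has its median at -5.0 kcal/mol; -6.2 kcal/mol to -3.9 kcal/mol holds eight of ten; among those counted, this step lies over that span. For a further step in this class, the estimate of the reaction energy at ωB97M-V/def2-TZVP is the value at B3LYP-D3(BJ)/def2-SVP less 5.0 kcal/mol, with a margin of 1.2 kcal/mol (how far that span reaches from its median); it is the shift's spread that the margin measures: how near either level comes to the true value is another matter. On this step: -9.1 kcal/mol less 5.0 kcal/mol gives -14.1 kcal/mol, where ωB97M-V/def2-TZVP gives -12.5 kcal/mol; the difference, 1.6 kcal/mol, is outside the margin.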